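Isopropyl member: `CC(C)[C:7]#[N+:9][O-:5].C[C:6](C)=[CH2:8]>>CC(C)[C:7]1=[N:9][O:5][CH2:8][C:6]1(C)C`. Hydrogen member: `[CH:7]#[N+:9][O-:5].C[C:6](C)=[CH2:8]>>C[C:6]1(C)[CH:7]=[N:9][O:5][CH2:8]1`. The two reactions shown share their class: either one, taken from left to right as drawn, is a 1,3-dipolar cycloaddition of a nitrile oxide to an alkene.

The single change between the two structures is the group on C7: an isopropyl group, joined through its central carbon, in the isopropyl member, and a hydrogen atom in the hydrogen member. On the left-hand side of each reaction stand two separate molecules. One is the nitrile oxide, a chain of C7, N9 and O5 with a positive formal charge on N9 and a negative one on O5. The other is the alkene, with C6 bearing two methyl groups and double-bonded to the methylene carbon C8. On the right-hand side stands one neutral molecule with a five-membered ring, whose ring atoms are, in order, C7, N9, O5, C8 and C6. Two bonds are new there, C7-C6 and O5-C8. C7-N9, a triple bond on the left, is a double bond on the right, and C6-C8, a double bond on the left, is a single bond on the right. No bond between the labelled atoms is gone altogether. The changed group stands directly on C7, an atom whose bonds change, on both sides: at the end of the chain on the left, and on a ring atom on the right.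

Structures are not part of the comparison: reactants and products are those optimised at B3LYP-D3(BJ)/def2-SVP for both levels; a reaction energy is, for both members, the difference between the separate, relaxed molecules of the two sides, left-hand side subtracted from right-hand side; what is compared throughout is the electronic reaction energy in the gas phase; a difference of 1.0 kcal/mol or less is too close to call; above that, the lower reaction energy is the more negative or less positive one. At M06-2X/def2-TZVP the isopropyl member shows a reaction energy of -42.0 kcal/mol, the hydrogen member one of -43.5 kcal/mol: the hydrogen member is lower in reaction energy by 1.5 kcal/mol. At ωB97M-V/def2-TZVP the reaction energy of the isopropyl member is -45.7 kcal/mol and that of the hydrogen member -46.2 kcal/mol: too close to call, the difference being 0.5 kcal/mol. The difference, the hydrogen member's reaction energy less the isopropyl member's, is what a formal exchange would cost or give: the hydrogen member's reaction forwards together with the isopropyl member's backwards. From M06-2X/def2-TZVP to ωB97M-V/def2-TZVP, -3.7 kcal/mol is the shift of the isopropyl member's reaction energy and -2.7 kcal/mol that of the hydrogen member's; the difference between the two changes by 1.0 kcal/mol, from -1.5 kcal/mol to -0.5 kcal/mol. From 1,017 reactions of this class 935 pairs were formed and counted: the median shift of a reaction energy is 4.2 kcal/mol in size, the median change of a difference 0.3 kcal/mol; eight in ten differences change by 0.6 kcal/mol or less; for the 644 pairs that can be ranked at M06-2X/def2-TZVP, the ranking at ωB97M-V/def2-TZVP is the same in 606, reversed in none and too close to call in 38; the pairs counted for the class include this pair. Given a further pair from this class, the difference at ωB97M-V/def2-TZVP can be put equal to the one at M06-2X/def2-TZVP, a rule that is off by 0.6 kcal/mol or less eight times out of ten; the ranking is kept in 606 of 644 ranked pairs; one reaction energy alone shifts by 4.2 kcal/mol in the median, at least double the 0.3 kcal/mol of a difference; the accuracy of either level is not what these counts test. Held against that rule, this pair's difference changes by 1.0 kcal/mol, outside the rule's 0.6 kcal/mol; the hydrogen member lies lower at M06-2X/def2-TZVP, while at ωB97M-V/def2-TZVP no lower member can be named.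

How often such an estimate holds was counted on some computed cases of the class; for further cases it may hold less often.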